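`C/[N:9]=[CH:1]/[N-:5][N+:7]#[C:3]c1cccc(C#N)c1`

This case starts from an open chain with a substituent at each end: a methyl group stands on N9 and a benzene ring on C3, and that ring carries a cyano group meta to C3, as the reaction shows: `C/[N:9]=[CH:1]/[N-:5][N+:7]#[C:3]c1cccc(C#N)c1>>C[n:9]1[cH:1][n:5][n:7][c:3]1-c1cccc(C#N)c1`. Between the two ends lie C1, which bears one hydrogen, and the pair N5 and N7. As drawn, N9 is joined to C1 by a double bond and C3 to N7 by a triple bond; N5 carries the formal negative charge and N7 the formal positive one. The cyano group takes part in no bond change as drawn. One bond forms, C3-N9, and it joins the two ends of the chain. The product has a five-membered ring of N9, C1, N5, N7 and C3 with no formal charges, and the methyl group and the benzene ring remain on the atoms that held them in the chain.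

As drawn, from left to right, this step is a ring closure of an N-imidoyl nitrile imine to a 4H-1,2,4-triazole.

The geometry of this step was found at B3LYP-D3(BJ)/def2-SVP: the saddle point and the minima on both sides were optimised there, and each other level is a single point on those geometries. How far does the barrier of this one saddle point differ from level to level? How high does it stand at each of them? And what does each level give for the reaction energy between the same two minima? In what comes next, unless the sentence names something else, read every energy as electronic energy at B3LYP-D3(BJ)/def2-SVP in the gas phase and every barrier as measured from the reactant at its lowest located minimum.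

Taking the other levels in turn, one functional after another, set against B3LYP-D3(BJ)/def2-SVP, B3LYP/6-31G(d)//B3LYP-D3(BJ)/def2-SVP moves the barrier, counted from the reactant at its lowest located minimum, by 0.5 kcal/mol: the two values count as about the same; both barriers are in electronic energy in the gas phase. For the second single point, set against B3LYP-D3(BJ)/def2-SVP, M06-2X/def2-TZVP//B3LYP-D3(BJ)/def2-SVP raises the barrier, counted from the reactant at its lowest located minimum, by 1.3 kcal/mol; both barriers are in electronic energy in the gas phase. For the third, set against B3LYP-D3(BJ)/def2-SVP, ωB97X-D/def2-TZVP//B3LYP-D3(BJ)/def2-SVP moves the barrier, counted from the reactant at its lowest located minimum, by 0.0 kcal/mol: the two values count as about the same; both barriers are in electronic energy in the gas phase.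

The barriers themselves stand in the same order, headed by the geometry's own level. The barrier in electronic energy above the reactant at its lowest located minimum in the gas phase, always with the saddle point and the minima on both sides as optimised at B3LYP-D3(BJ)/def2-SVP, comes to 5.7 kcal/mol at B3LYP-D3(BJ)/def2-SVP, 6.2 kcal/mol at B3LYP/6-31G(d), 7.0 kcal/mol at M06-2X/def2-TZVP and 5.7 kcal/mol at ωB97X-D/def2-TZVP.

Now the reaction energies, in that order again. The geometry's own level gives a reaction energy of -53.4 kcal/mol between the reactant and the product, each at its lowest located minimum, in electronic energy at B3LYP-D3(BJ)/def2-SVP in the gas phase. The first single point gives a reaction energy of -52.0 kcal/mol between the reactant and the product, each at its lowest located minimum, in electronic energy at B3LYP/6-31G(d)//B3LYP-D3(BJ)/def2-SVP in the gas phase. The second yields a reaction energy of -58.3 kcal/mol between the reactant and the product, each at its lowest located minimum, in electronic energy at M06-2X/def2-TZVP//B3LYP-D3(BJ)/def2-SVP in the gas phase. The third yields a reaction energy of -60.0 kcal/mol between the reactant and the product, each at its lowest located minimum, in electronic energy at ωB97X-D/def2-TZVP//B3LYP-D3(BJ)/def2-SVP in the gas phase.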